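`O=[C:3]=[CH:1]/[CH:8]=[C:7](/c1ccccc1F)[CH:9]=[CH2:4]`

The open chain ends in a ketene on one side and a vinyl group on the other. The ketene carbon C3 bears the oxygen and is bonded to C1, and C4 is the methylene end of the vinyl group, attached to C9. C1 is bonded to C8, C8 is double-bonded to C7, and C7 carries both C9 and a phenyl ring with a fluorine ortho to the chain. Drawn with these labels, the step is `O=[C:3]=[CH:1]/[CH:8]=[C:7](/c1ccccc1F)[CH:9]=[CH2:4]>>O=[C:3]1[CH2:4][CH:9]=[C:7](c2ccccc2F)[CH:8]=[CH:1]1`.

The step drawn here, read from left to right, is a six-electron ring closure of a dienylketene to a cyclohexa-2,4-dienone.

C3-C4 forms and closes the ring. C1-C8 and C7-C9 each rise to a double bond, while C8-C7 and C9-C4 each drop to a single bond. C3-C1 drops to a single bond as well, and the carbon-oxygen double bond remains. The product is a six-membered ring ketone.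

The forecaster reasoned that the linear ketene carbon should reach C4 at small cost. It judged that the aryl group on C7 should stay clear of the closing ends. It expected conjugation with that ring to raise the barrier slightly by favouring the open form. It thought that part of the barrier would go into bringing the diene into the s-cis form needed for closure. The forecaster reasoned that trading the cumulated ketene for a ketone and a new carbon-carbon single bond should release energy. It assumed that closing the ring would cost little.

Unless something else is named, an energy here is an electronic energy at ωB97M-V/def2-TZVP on geometries from B3LYP-D3(BJ)/def2-SVP in the gas phase, and a barrier is counted from the minimum at the reactant end of the path. For the climb from the open chain to the saddle point, the calculation gives a 10.2 kcal/mol barrier in electronic energy above the minimum at the reactant end of the path at ωB97M-V/def2-TZVP//B3LYP-D3(BJ)/def2-SVP in the gas phase. The blind forecast of 17.0 kcal/mol for the barrier in electronic energy above the minimum at the reactant end of the path at ωB97M-V/def2-TZVP//B3LYP-D3(BJ)/def2-SVP in the gas phase lies 6.8 kcal/mol over the calculated value.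

Zero-point energy is the vibrational energy that a molecule keeps even at absolute zero. Including it gives a 10.2 kcal/mol barrier in electronic energy with zero-point energy above the minimum at the reactant end of the path at ωB97M-V/def2-TZVP//B3LYP-D3(BJ)/def2-SVP in the gas phase. Enthalpy comes next, with a 9.4 kcal/mol barrier in enthalpy above the minimum at the reactant end of the path at ωB97M-V/def2-TZVP//B3LYP-D3(BJ)/def2-SVP in the gas phase. The free energy of the step shows an 11.3 kcal/mol barrier in free energy (harmonic, 1 atm) above the minimum at the reactant end of the path at ωB97M-V/def2-TZVP//B3LYP-D3(BJ)/def2-SVP in the gas phase. Going from electronic energy to free energy (harmonic, 1 atm) at B3LYP-D3(BJ)/def2-SVP in the gas phase raises the barrier, counted from the minimum at the reactant end of the path, by 1.1 kcal/mol. Treating the low modes after Grimme gives an 11.0 kcal/mol barrier in free energy (low modes after Grimme, 1 atm) above the minimum at the reactant end of the path at ωB97M-V/def2-TZVP//B3LYP-D3(BJ)/def2-SVP in the gas phase. On the molar standard state, the harmonic treatment gives an 11.3 kcal/mol barrier in free energy (harmonic, 1 M) above the minimum at the reactant end of the path at ωB97M-V/def2-TZVP//B3LYP-D3(BJ)/def2-SVP in the gas phase. The Grimme treatment on that state gives an 11.0 kcal/mol barrier in free energy (low modes after Grimme, 1 M) above the minimum at the reactant end of the path at ωB97M-V/def2-TZVP//B3LYP-D3(BJ)/def2-SVP in the gas phase.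

The ring closure ends in the dienone. The step has a reaction energy of -29.8 kcal/mol in electronic energy between the minima at the two ends of the path at ωB97M-V/def2-TZVP//B3LYP-D3(BJ)/def2-SVP in the gas phase. The same two minima show a reaction energy of -28.7 kcal/mol in electronic energy between the minima at the two ends of the path at B3LYP-D3(BJ)/def2-SVP in the gas phase. The blind forecast of -22.0 kcal/mol for the reaction energy in electronic energy between the minima at the two ends of the path at ωB97M-V/def2-TZVP//B3LYP-D3(BJ)/def2-SVP in the gas phase lies 7.8 kcal/mol over the calculated value.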